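`[H]/N=[C:1]1/C[C:8]1(O)[OH:4].O=[C:7]=[O:9]`

The bonds to be made and broken, C7-C1, O9-H4, C8-C1 and O4-H4, are read from the reaction as drawn: `[H]/N=[C:1]1/C[C:8]1(O)[OH:4].O=[C:7]=[O:9]>>[H]/N=[C:1](/C[C:8](O)=[O:4])[C:7](=O)[OH:9]`. The bonds that change in this step: a carbon-carbon bond forms, a hydrogen-oxygen bond forms, a carbon-carbon bond breaks, a hydrogen-oxygen bond breaks, a carbon-oxygen single bond becomes a double bond and a carbon-oxygen double bond becomes a single bond; the members of its class, steps that start from two molecules, drawn from a public data set and recomputed here, share this pattern. Membership goes by the changing bonds and by which of them share an atom, not by what else the molecules bear; the largest member has 10 non-hydrogen atoms.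

One molecule, `[H]/N=[C:1]1/C[C:8]1(O)[OH:4]`, is a three-membered carbon ring. C1 carries a double bond to a nitrogen that bears one hydrogen. C8 carries two hydroxyl groups, one of them the O4-H4 group. The third ring atom is a methylene carbon bonded to C1 and C8. The other molecule, `O=[C:7]=[O:9]`, is carbon dioxide, with C7 double-bonded to O9 and to a second oxygen.

In this step C8-C1 breaks, and the three-membered ring opens. C7-C1 forms, joining the carbon of carbon dioxide to the ring carbon that bears the nitrogen. O4-H4 breaks and O9-H4 forms. C8-O4 rises to a double bond, and C7-O9 drops to a single bond. At the saddle point the reacting atoms C1, C7, O9, H4, O4 and C8 form a ring of six atoms. In the product, `[H]/N=[C:1](/C[C:8](=[O:4])O)[C:7](=O)[OH:9]`, C1 bears the nitrogen, the methylene carbon and C7, and C7 and C8 are each the carbon of a carboxylic acid group.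

Both barriers count from the separated molecules, at B3LYP-D3(BJ)/def2-SVP, with geometries and harmonic frequencies of that level, as ideal gases at 298.15 K and 1 atm each; in this class two molecules meet at the saddle point. From electronic to Gibbs free energy a barrier adds three changes: zero-point energy, thermal enthalpy, and entropy times minus the temperature. This step's barrier: 20.3 kcal/mol in electronic energy, 30.9 kcal/mol in free energy; the correction is +10.6 kcal/mol. By itself the entropy term is +10.7 kcal/mol: two molecules that moved freely are one unit at the saddle point, and that motion is now vibration. 109 steps of the class are counted: their median correction is +10.8 kcal/mol, and four of five run from +9.4 kcal/mol to +12.7 kcal/mol; this step's correction lies inside that range. Adding 10.8 kcal/mol to the electronic barrier of each of these steps gave the one in free energy to within 1.9 kcal/mol in at least four cases in five: the margin to keep. This step's own sum, 31.1 kcal/mol, misses the computed 30.9 kcal/mol by 0.2 kcal/mol: inside the margin. B3LYP-D3(BJ)/def2-SVP puts this step's electronic barrier too low: on the same geometries ωB97M-V/def2-TZVP gives 29.3 kcal/mol.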